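`C[N+:8]([C-:1](c1c(F)c(F)c(F)c(F)c1F)[CH:6]=[CH2:7])=[CH2:5]>>C[N:8]1[C:1](c2c(F)c(F)c(F)c(F)c2F)=[CH:6][CH2:7][CH2:5]1`

`C[N+:8]([C-:1](c1ccccc1F)[CH:6]=[CH2:7])=[CH2:5]>>C[N:8]1[C:1](c2ccccc2F)=[CH:6][CH2:7][CH2:5]1`

Taken from left to right as drawn, each of the two reactions is a 1,5-electrocyclisation of a C-vinyl azomethine ylide.

One thing differs between the two structures: the aryl group on C1, which is pentafluorophenyl in the pentafluorophenyl member and 2-fluorophenyl in the 2-fluorophenyl member. The pentafluorophenyl ring has fluorine on all five of its free positions. The 2-fluorophenyl ring has one fluorine, on the ring carbon next to the one joined to C1, and hydrogen on the other four.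

On the left-hand side of each reaction stands an open chain with two formal charges. C1 carries the negative charge and is joined to the aryl group, to N8 and to the vinyl group made up of C6 and C7. N8 carries the positive charge and has a methyl group and a double bond to the methylene carbon C5. On the right-hand side stands a neutral five-membered ring of N8, C1, C6, C7 and C5.

The changes are the same in both members. C5-C7 forms and closes the ring. C1-C6 rises to a double bond. N8-C5 drops to a single bond, and so does C6-C7. Both formal charges are gone.

On each side the aryl group sits on C1, an atom whose bond to C6 changes. The new bond lies further off: C6 stands between C1 and C7, and N8 between C1 and C5.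

The reaction energies compared are electronic ones, for the gas phase; for both members the reaction energy is taken between the reactant and the product, each at its lowest located minimum, right-hand side less left-hand side; reactants and products keep the structures optimised at B3LYP-D3(BJ)/def2-SVP, at whichever level their energy is computed; reaction energies are ranked with their signs, the more negative being the lower, and not ranked at 1.0 kcal/mol or less apart.

The reaction energies at B3LYP/def2-SVP are -36.3 kcal/mol (the pentafluorophenyl member) and -37.4 kcal/mol (the 2-fluorophenyl member), so that the 2-fluorophenyl member lies 1.1 kcal/mol lower.

For the reaction energy at B3LYP-D3(BJ)/def2-SVP the calculation returns -35.5 kcal/mol for the pentafluorophenyl member and -36.6 kcal/mol for the 2-fluorophenyl member; the two differ by 1.1 kcal/mol, with the 2-fluorophenyl member the lower.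

The difference, the 2-fluorophenyl member's reaction energy less the pentafluorophenyl member's, is itself a reaction energy: that of a formal exchange, the 2-fluorophenyl member's reaction run forwards and the pentafluorophenyl member's run backwards.

On going from B3LYP/def2-SVP to B3LYP-D3(BJ)/def2-SVP the reaction energy of the pentafluorophenyl member shifts by +0.8 kcal/mol, the one of the 2-fluorophenyl member by +0.8 kcal/mol; the difference is -1.1 kcal/mol both times: unchanged to the tenth.

In this class, where 154 pairs of 112 reactions are counted, by size, reaction energies shift by 0.6 kcal/mol in the median and differences change by 0.2 kcal/mol; eight in ten differences change by no more than 0.8 kcal/mol; of 129 pairs with a lower member at B3LYP/def2-SVP, that member is still the lower at B3LYP-D3(BJ)/def2-SVP in 126, the other one in none, and the call is too close in 3; this pair was itself counted for the class.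

If a further pair from the class is to be judged, the difference at B3LYP/def2-SVP is kept as the estimate at B3LYP-D3(BJ)/def2-SVP, with 0.8 kcal/mol either way covering eight cases out of ten; the ranking is kept in 126 of 129 ranked pairs; a difference changes by 0.2 kcal/mol in the median, a reaction energy on its own shifts by 0.6 kcal/mol: at least twice as much; agreement between the two settings is counted; the accuracy of either level is a separate matter.

The rule holds exactly here: the difference is the same to the tenth at both settings; at B3LYP/def2-SVP as at B3LYP-D3(BJ)/def2-SVP, the lower reaction energy belongs to the 2-fluorophenyl member.

How often such an estimate holds was counted on some computed cases of the class; for further cases it may hold less often.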